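We write the step on the board: `CC(C)/[CH:7]=[S+:4]/[O-:3].c1coc([CH:6]=[CH2:2])n1>>CC(C)[C@@H:7]1[S:4][O:3][C@@H:6](c2ncco2)[CH2:2]1`. At first sight the forecaster reasoned that the terminal vinyl carbon C2 should pair with the carbon end C7 of the sulfine.

The step drawn here, read from left to right, is a 1,3-dipolar cycloaddition of a sulfine (a thiocarbonyl oxide) to an alkene.

Partner A is `CC(C)/[CH:7]=[S+:4]/[O-:3]`, which bears O3, S4 and C7, and partner B is `[CH2:2]=[CH:6]c1ncco1`, which bears C2 and C6. Let us read the drawing slowly. C7 carries an isopropyl group, S4 stands between C7 and O3, and C6 carries the oxazole ring. Two bonds form, C7-C2 and O3-C6, and the product ring holds five atoms: C7, S4, O3, C6 and C2.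

Back to the forecaster's reasoning. The forecaster expected the bond between the two carbons to be the most advanced at the saddle point. The forecaster reasoned that the oxazole on C6 would stabilise positive or radical character at that carbon, and that the oxygen-carbon bond could trail. The forecaster judged the oxygen end of the sulfine soft (mistakenly, as oxygen is the hard end) and weakly bonding at long range, which should push the forming distance outward. The forecaster thought sulfines fairly reactive and vinyl heteroarenes activated, and it inferred its barrier from that reactivity. The forecaster reasoned that the shorter forming bond would still stand above its final length and that the longer one would be barely begun. The forecaster concluded that the transition state should be central.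

Now we go to the calculation. It locates a saddle point with a single imaginary frequency of 395i cm-1, and the path runs in one stage. We start with the carbon-carbon contact, where the optimised structure has a C7-C2 distance of 2.06 Å at the transition state. The forecast of 2.22 Å for C7-C2 was 0.16 Å too long. On the oxygen side we read an O3-C6 distance of 2.41 Å. The forecast of 2.60 Å for O3-C6 was 0.19 Å too long. The finished ring has a C7-C2 distance of 1.55 Å at the product end of the path and an O3-C6 distance of 1.42 Å.

How far have the bonds come in electronic terms? We fix our terms here: by bond order is meant the Wiberg bond order in the IAO basis, by charge the IAO charge, at B3LYP-D3(BJ)/def2-SVP. The saddle point carries C7-C2 with a bond order of 0.48 at the transition state and O3-C6 with a bond order of 0.22. The bonds inherited from the two partners show C7-S4 with a bond order of 1.26, C2-C6 with a bond order of 1.45 and S4-O3 with a bond order of 1.18. C7-C2 has covered 47% of the way to its product bond order, and O3-C6 has covered 23% of the way to its product bond order. The two forming bonds have made 35% of their change in bond order on average. The blind forecast that the transition state would be central does not hold: this is an early transition state.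

As for the sequence, along the path O3-C6 lags behind C7-C2. The computed structure has a synchronicity of 0.65 at the transition state. Across the saddle, C7-C2 makes up 85% of the stretching of the two forming bonds in the imaginary mode, and O3-C6 makes up 15% of the stretching of the two forming bonds in the imaginary mode.

The frontier orbitals come next. The gap from the HOMO of partner A to the LUMO of partner B at B3LYP-D3(BJ)/def2-SVP, 5.3 eV, is larger than the gap from the HOMO of partner B to the LUMO of partner A at B3LYP-D3(BJ)/def2-SVP, 4.5 eV. Partner B has given up 0.06 e of charge at the transition state.

Now we ask how high the climb is. Unless something else is named, an energy here is an electronic energy at ωB97M-V/def2-TZVP on geometries from B3LYP-D3(BJ)/def2-SVP in the gas phase, and a barrier is counted from the complex of the two partners. The path computed for this step runs through the exo saddle point. Between the two ends of the step the calculation gives a -28.9 kcal/mol reaction energy in electronic energy between the minima at the two ends of the path at ωB97M-V/def2-TZVP//B3LYP-D3(BJ)/def2-SVP in the gas phase. For the saddle point itself we line up the methods on the board. Keeping the structures of the saddle point and of the minima on both sides as B3LYP-D3(BJ)/def2-SVP gave them, the barrier in electronic energy above the complex of the two partners in the gas phase is 12.8 kcal/mol at B3LYP-D3(BJ)/def2-SVP, 14.7 kcal/mol at B3LYP/6-31G(d), 17.5 kcal/mol at B3LYP-D3(BJ)/def2-TZVP, 21.5 kcal/mol at ωB97X-D/def2-TZVP and 21.2 kcal/mol at ωB97M-V/def2-TZVP. The blind forecast of 16.5 kcal/mol for the barrier in electronic energy above the complex of the two partners at ωB97M-V/def2-TZVP//B3LYP-D3(BJ)/def2-SVP in the gas phase was 4.7 kcal/mol too low.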